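The alkyne `CCC(C)(C)[C:7]#[CH:3]` ends at C3, a terminal carbon with one hydrogen. Its inner carbon, C7, stands next to a quaternary carbon that bears two methyl groups and an ethyl group. The other molecule, `C[S:1][OH:8]`, has a methyl group on sulfur S1, and S1 is joined to O8, which holds H8.

What do these two molecules make? They make a single molecule, `CCC(C)(C)/[CH:7]=[CH:3]/[S@:1](C)=[O:8]`.

The step drawn here, read from left to right, is a syn addition of a sulfenic acid to an alkyne over five centres, giving the vinyl sulfoxide.

Where does each part of the acid end up? Sulfur S1 ends up on the terminal carbon, C3, and H8 on the inner carbon, C7, the one next to the quaternary carbon. Oxygen O8 ends up with no hydrogen.

Which bonds change? The five centres are C7, C3, S1, O8 and H8. Two bonds form, C3-S1 and C7-H8, and one breaks, O8-H8. C7-C3, a triple bond in the alkyne, drops to a double bond. The bond between sulfur and oxygen is drawn single in the acid and double in the product.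

What does the drawing of the product fix at the reacting atoms? The quaternary carbon on C7 and the sulfur on C3 stand on opposite sides of the new alkene, which places H8 and S1 on the same side. Sulfur S1 is drawn with a defined configuration.

In this class two molecules become one; each reaction energy is the difference between the separate, relaxed molecules of the two sides: what the product side has, less what the reactant side has; the level is B3LYP-D3(BJ)/def2-SVP in the gas phase, for geometries and harmonic frequencies too. This step's reaction energy: -25.9 kcal/mol in electronic energy, -23.1 kcal/mol with zero-point energy; the correction is +2.8 kcal/mol. Every vibration keeps some energy even at absolute zero, its zero-point energy; where two molecules join, part of their translation and rotation turns into new vibrations, which add to the product side's zero-point energy. Over all 22,029 computed steps in which two molecules become one, whatever their class, none larger than 28 non-hydrogen atoms, the median of the corrections is +4.5 kcal/mol and four in five fall between +3.4 kcal/mol and +5.6 kcal/mol; a step of an unknown class can go by this: add 4.5 kcal/mol to its electronic reaction energy, give or take 1.1 kcal/mol. That margin comes from the classes counted, most of them cycloadditions, and holds less often outside them. In this class by itself 289 steps are counted: a median correction of +2.9 kcal/mol, with four in five from +2.7 kcal/mol to +3.1 kcal/mol; the step told here stands inside that range. The reaction energy with zero-point energy of a further step of this class is estimated by its electronic reaction energy plus 2.9 kcal/mol, the margin being 0.2 kcal/mol, as far as that range reaches from the median; what the margin covers is the correction's spread, not the error of a reaction energy. Here the rule by the count of molecules yields -21.4 kcal/mol and the calculation -23.1 kcal/mol: a gap of 1.7 kcal/mol, outside that rule's margin of 1.1 kcal/mol. With the class known, -25.9 kcal/mol plus 2.9 kcal/mol comes to -23.0 kcal/mol, which leaves 0.1 kcal/mol to the computed -23.1 kcal/mol, inside the class's margin of 0.2 kcal/mol; on this step the class's rule is the closer of the two.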